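In `COC(=O)[C:4](S(C)(=O)=O)=[N+:3]=[N-:9].FC(F)(F)C[C:2]#[CH:6]>>COC(=O)[C@:4]1(S(C)(=O)=O)[N:3]=[N:9][CH:6]=[C:2]1CC(F)(F)F`, the bonds that have to be made are C4-C2 and N9-C6, and none has to break outright; C4-N3 drops to a single bond, and C2-C6, triple on the left, is double on the right.

As drawn, from left to right, this step is a 1,3-dipolar cycloaddition of a diazo compound to an alkyne.

The left side holds two molecules. The first, `COC(=O)[C:4](=[N+:3]=[N-:9])S(C)(=O)=O`, is built on C4, a carbon that bears no hydrogen and carries a methyl ester group and a methylsulfonyl group. C4 is double-bonded to N3, which is double-bonded to the terminal atom N9; N3 carries a formal positive charge and N9 a formal negative charge. The partner `[CH:6]#[C:2]CC(F)(F)F` is a terminal alkyne: C6 bears the one hydrogen, and C2 bears a methylene group that ends in a trifluoromethyl group.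

The right side holds one molecule, `COC(=O)[C@:4]1(S(C)(=O)=O)[N:3]=[N:9][CH:6]=[C:2]1CC(F)(F)F`, with a five-membered ring of C4, N3, N9, C6 and C2. It has no formal charges, and a double bond joins N3 and N9. C4 has four single bonds: to N3, to C2, to the carbonyl carbon of the ester and to the sulfur, and the drawing gives this centre a defined configuration. At the other new bond, C6 has N9, C2 and its hydrogen as neighbours, while C2 has C6, C4 and the methylene carbon.

Reaction energies are differences between the separate, relaxed molecules of the two sides; electronic energies in the gas phase are used throughout; both levels are run on one set of geometries, from B3LYP-D3(BJ)/def2-SVP.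

This step's reaction energy is -43.0 kcal/mol at B3LYP/def2-SVP and -53.5 kcal/mol at B3LYP-D3(BJ)/def2-SVP, a shift of -10.5 kcal/mol.

In this class, with 479 steps counted, the same change of level shifts the reaction energy by -7.3 kcal/mol in the median, by -9.5 kcal/mol to -5.5 kcal/mol in eight of ten; among those counted, this step lies under that span.

On a further step of the class, the reaction energy at B3LYP-D3(BJ)/def2-SVP is estimated as the one at B3LYP/def2-SVP less 7.3 kcal/mol, usually to within 2.2 kcal/mol (how far that span reaches from its median); what the margin covers is the shift's spread among the counted steps, not the error of either level.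

Worked on this step, -43.0 kcal/mol less 7.3 kcal/mol makes -50.3 kcal/mol; at B3LYP-D3(BJ)/def2-SVP the calculation gives -53.5 kcal/mol; the difference, 3.2 kcal/mol, is outside the margin.

How often such an estimate holds was counted on some computed cases of the class; for further cases it may hold less often.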